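I start from the drawing: `c1(C[C@H](CS)C(=O)N[C@@H]2C(N3[C@@H](CCC2)SC[C@H]3[C@@]([NH2+:9]CCC)([O-:7])OCC(F)(F)F)=O)ccccc1.c1ccc[nH:5][c:1]1=[O:10]>>C([C@@H](C(=O)N[C@@H]1C(N2[C@H]([C@]([OH:7])([NH:9]CCC)OCC(F)(F)F)CS[C@@H]2CCC1)=O)CS)c1ccccc1.[n:5]1cccc[c:1]1[OH:10]`. On seeing it, the forecaster thought that the pyridone would serve as a shuttle for both protons.

I read the labels for myself. In the substrate, N9 carries H9 and a positive charge. O7 carries a negative charge, and both atoms sit on one carbon. In the pyridone, N5 holds H5 and C1 bears O10. Two bonds form: O7-H5 and H9-O10. Two bonds break: N9-H9 and N5-H5. In the products, O7 holds the former H5 and O10 holds the former H9. That much is plain, and I commit to it.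

Now the reasoning, one step at a time. The forecaster reasoned that charge separation across a single carbon should be very costly in the gas phase. It expected the neutralisation to be strongly downhill even after paying for the tautomer change. It expected O7 to be a powerful base. The forecaster pictured H5 moving to O7 first and almost without cost. It expected the transfer of H9 from N9 to O10 to define the highest point. It reasoned that so exothermic a process should keep the barrier down. It inferred an early transition state for the transfer of H9. It expected N9-H9 to be only moderately stretched there. It expected the forming contact H9-O10 to be long there. I write that down and move on to the calculation.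

The change drawn is a proton relay through 2-pyridone which converts a zwitterionic tetrahedral adduct into the neutral form.

The energies and structures stem from a neural network potential named OrbMol v2.

The zero is the path's first minimum, in gas-phase electronic energy; at the reactant end the molecules lie together as one complex.

How high is the climb? The calculation yields a 5.2 kcal/mol barrier. The start is one located arrangement of the partners, in one conformer, which need not be the lowest.

The blind forecast of 3.0 kcal/mol for the barrier came out 2.2 kcal/mol too low.

Next I want the energy balance of the step, and here it is a reaction energy of 0.2 kcal/mol, between the two end minima, the products lying together as one complex. At this level and from this zero, the guess of a strongly downhill neutralisation did not hold.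

Now I take H5. On the pyridone side I read N5-H5 at 1.05 Å at the path's reactant end, and then N5-H5 at 1.41 Å at the transition state. On the other side of this proton I read O7-H5 at 1.11 Å at the transition state, and then O7-H5 at 1.00 Å at the path's end.

I want bond orders too, and I fix their meaning now: the Wiberg bond orders are those of GFN2-xTB. For H5 the saddle point shows an N5-H5 bond order of 0.30 in the transition state, beside an O7-H5 bond order of 0.56. Inside the pyridone I note an O10-C1 bond order of 1.37. For H9 the same structure shows an N9-H9 bond order of 0.65, beside an H9-O10 bond order of 0.24.

That leaves the two lengths around H9. At the nitrogen I compare N9-H9 at 1.05 Å at the path's start with N9-H9 of length 1.12 Å at the saddle point.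

The guess of 1.17 Å for N9-H9 was 0.05 Å too long.

Beside the proton of the pyridone, N9-H9 at the transition state, 1.12 Å, is shorter than N5-H5, 1.41 Å.

One contact remains, at the oxygen of the pyridone. There I compare H9-O10 at 1.00 Å in the path's last minimum with H9-O10 at 1.43 Å in the transition structure.

The forecast of 1.38 Å for H9-O10 proved 0.05 Å too short. The potential imitates ωB97M-V in def2-TZVPD. The energy of the saddle point was lowered by three tenths of a kcal/mol, a correction fitted to DFT on steps of this kind. Zero-point energy is not part of the electronic energies, and a hydrogen moves in this step. A hydrogen bond that is not drawn joins a hydrogen on nitrogen of the substrate to a carbonyl oxygen of the substrate at all three points.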